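On the double bond of `[CH2:3]=[CH:10]CC#N`, C10 bears a cyanomethyl group and C3 is a methylene end. In `[CH2:3]=[CH:10]C`, C10 bears a methyl group in the same place. The varied group thus sits directly on an atom that takes up a new bond. The partner in both cases is the peracid `O=C(OO)C1CCCC1`, and the cyanomethyl member runs `N#CC[CH:10]=[CH2:3].C1CCC([C:5](=[O:2])[O:8][OH:6])C1>>N#CC[C@@H:10]1[CH2:3][O:6]1.C1CCC([C:5]([OH:2])=[O:8])C1`. C3-O6 and C10-O6 form, H6-O2 forms, and O6-H6 and O6-O8 break.

What should the change of group do to the barrier? The forecaster reasoned that the peracid would act as an electrophilic oxidant, and that the barrier should depend mainly on how electron-rich the double bond would be. The forecaster argued that the cyano group, one saturated carbon away from C10, would drain density from the double bond. The methyl alkene should then have the lower barrier, with the cyanomethyl alkene above it. The forecaster also guessed the size of the gap from the one carbon it pictured as insulation between the cyano group and the double bond.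

Unless something else is named, an energy here is an electronic energy at ωB97M-V/def2-TZVP on geometries from B3LYP-D3(BJ)/def2-SVP in the gas phase and a barrier is counted from the separated molecules. The blind forecast that the methyl member would have the lower barrier holds: the barrier in electronic energy above the separated molecules at ωB97M-V/def2-TZVP//B3LYP-D3(BJ)/def2-SVP in the gas phase for the cyanomethyl member, 28.0 kcal/mol, is higher than that for the methyl member, 24.4 kcal/mol. As to the size of the gap, the blind forecast of 2.0 kcal/mol for the gap by which the methyl member would lie below the other, both barriers taken in electronic energy above the separated molecules at ωB97M-V/def2-TZVP//B3LYP-D3(BJ)/def2-SVP in the gas phase, came out 1.6 kcal/mol too small, which counts as a hit. From one member to the other, the barrier in electronic energy above the separated molecules at ωB97M-V/def2-TZVP//B3LYP-D3(BJ)/def2-SVP in the gas phase of the cyanomethyl member lies 3.6 kcal/mol above that of the methyl member.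

What do the two transition states look like? For both, the charges are IAO charges and the bond orders are of Wiberg's kind, in the IAO basis, at B3LYP-D3(BJ)/def2-SVP. How far has each path come at this point? The transition state is early in both members.

The varied group stands on C10, and the bond to look at now is C10-O6. C10-O6 is further along than O6-H6 at the transition state of the methyl member, and at the transition state of the methyl member, C10-O6 is further along than H6-O2. At the transition state of the cyanomethyl member, O6-H6 is less advanced than C10-O6, and at the transition state of the cyanomethyl member, H6-O2 is less advanced than C10-O6.

What of the methylene end? C3-O6 and C10-O6 are about equally far along at the transition state of the methyl member, and at the transition state of the methyl member, O6-H6 is less advanced than C3-O6. C3-O6 is further along than O6-H6 at the transition state of the cyanomethyl member.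

Then comes O6-O8, the bond that breaks within the peracid. At the transition state of the methyl member, O6-O8 is further along than O6-H6, and at the transition state of the cyanomethyl member, O6-H6 is less advanced than O6-O8.

How do the two members compare across the reacting atoms? Set side by side, the two members are about the same in the mean share of their change in bond order that the several forming and breaking bonds have made, the charge on C3, the charge on C10, the charge on O6, the charge on H6, the charge on O8, the charge on O2 and the synchronicity, all at the transition state.

Where does the step end? The reaction energy in electronic energy between the separate, relaxed molecules of the two sides at ωB97M-V/def2-TZVP//B3LYP-D3(BJ)/def2-SVP in the gas phase for the methyl member, -49.3 kcal/mol, and that for the cyanomethyl member, -48.5 kcal/mol, are about the same.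

Last comes the pair of barriers from the geometry calculations: the barrier in electronic energy above the separated molecules at B3LYP-D3(BJ)/def2-SVP in the gas phase for the cyanomethyl member, 15.8 kcal/mol, is higher than that for the methyl member, 13.2 kcal/mol.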